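The forecaster could see the structures, the bonds that change, the level of theory and the medium, and it could see no number of the calculation. The step as drawn is `C[CH:4](O[C:1](O)=[O:6])[C:2](=O)[OH:7]>>C[CH:4]1O[C:1]1(O)[OH:6].O=[C:2]=[O:7]`. On the left, `C[CH:4](O[C:1](=[O:6])O)[C:2](=O)[OH:7]` has C4 carrying a methyl group, a hydrogen, the carboxyl carbon C2 and an oxygen that links it to C1. C1 bears a hydroxyl group and the doubly bonded oxygen O6, and the carboxyl group on C2 holds O7 with its hydrogen H7. On the right stand `C[CH:4]1O[C:1]1(O)[OH:6]`, in which C4, C1 and the oxygen between them make a three-membered ring with two hydroxyl groups on C1, and `O=[C:2]=[O:7]`, the carbon dioxide built around C2. Two bonds break, C4-C2 and O7-H7, and two bonds form, C4-C1 and O6-H7. C2-O7 rises to a double bond and C1-O6 drops to a single bond. The drawings leave open how much the climb costs and how far each of these changes has gone at its top.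

The forecaster reasoned that C2 would leave C4 as carbon dioxide and that the electron pair freed at C4 would attack C1 in the same motion. It reasoned that H7 would pass from O7 to O6 during that motion and would let the carbon dioxide leave neutral. The forecaster judged that the step would be clearly uphill in electronic energy because it would have to pay for a three-membered ring and for the lost carbonyl stabilization of the carbonate. The forecaster concluded that the transition state should resemble the product and should be late. It reasoned that C4-C2 would be largely gone at that point and that C4-C1 would be on the way to forming. It expected the proton to be shared between O7 and O6 and to lean toward O6. The forecaster reasoned that the barrier would have to pay for the new ring and for breaking a carbon-carbon bond to a carboxyl group without strong stabilization.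

Energies come next. Unless something else is named, an energy here is an electronic energy at M06-2X/def2-TZVP on geometries from B3LYP-D3(BJ)/def2-SVP in the gas phase, and a barrier is counted from the minimum at the reactant end of the path. For the step as drawn, the calculation gives an 18.4 kcal/mol reaction energy in electronic energy between the minima at the two ends of the path at M06-2X/def2-TZVP//B3LYP-D3(BJ)/def2-SVP in the gas phase. The climb comes out as a barrier in electronic energy above the minimum at the reactant end of the path at M06-2X/def2-TZVP//B3LYP-D3(BJ)/def2-SVP in the gas phase that comes to 63.4 kcal/mol. The blind forecast of 55.0 kcal/mol for the barrier in electronic energy above the minimum at the reactant end of the path at M06-2X/def2-TZVP//B3LYP-D3(BJ)/def2-SVP in the gas phase was 8.4 kcal/mol too low.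

Now the geometry. At the saddle point the reacting atoms form a ring of six atoms. The optimised structure has C4-C1 at 1.88 Å at the transition state, set against C4-C1 at 1.46 Å at the product end of the path. The blind forecast of 2.05 Å for C4-C1 at the transition state was 0.17 Å too long. The proton's new partner appears with O6-H7 at 1.03 Å, set against O6-H7 at 0.97 Å at the product end of the path. The blind forecast of 1.25 Å for O6-H7 at the transition state was 0.22 Å too long. The two bonds that break begin with C4-C2 at 1.54 Å at the reactant end of the path and O7-H7 at 0.97 Å. They then show C4-C2 at 2.06 Å at the transition state and O7-H7 at 1.46 Å.

How far has each bond come? Bond orders are Wiberg bond orders in the IAO basis and charges are IAO charges, at B3LYP-D3(BJ)/def2-SVP. Along the path the bonds change in one stage. The bond order of C4-C1 at the transition state, 0.40, is smaller than that of O6-H7, 0.63, and the bond order of C4-C2 at the transition state, 0.39, is larger than that of O7-H7, 0.22. The remaining two bonds, whose order changes, carry a bond order of 1.59 for C2-O7 at the transition state and a bond order of 1.20 for C1-O6. Among the bonds that form, C4-C1 stands at 42% of its change in bond order, and O6-H7 stands at 75% of its change in bond order. Among the bonds that break, C4-C2 stands at 58% of its change in bond order, and O7-H7 stands at 74% of its change in bond order. On average the four forming and breaking bonds stand at 62% of their change in bond order. The blind forecast that the transition state would be late holds: the saddle point is late.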